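Start at the reactant end of the path, with every bond still as drawn in `CC(C)[CH-:8][N+:6](C)(C)[CH2:3][CH3:1]`. N6 carries the formal positive charge and holds four carbons: two methyl groups, C8 and C3. C8 carries the formal negative charge and, besides N6, an isopropyl group. C3 is the inner carbon of the ethyl group, C1 is its outer carbon, and H1 is one of the hydrogens on C1. Counted along the bonds, H1, C1, C3, N6 and C8 form a chain of five atoms.

Written as a scheme, the change is `CC(C)[CH-:8][N+:6](C)(C)[CH2:3][CH3:1]>>[CH2:1]=[CH2:3].CC(C)[CH2:8][N:6](C)C`. As drawn, from left to right, this step is an alpha',beta elimination of a free ammonium ylide over five centres, the ylide carbon taking the beta hydrogen, giving an alkene and a tertiary amine.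

Reading the drawing as any synthetic chemist reads a scheme, three bonds are at stake. H1-C8 forms, H1-C1 breaks and C3-N6 breaks. C1-C3 rises to a double bond, which gives the alkene on the right. N6 ends up as the nitrogen of the neutral amine, and C8 carries the former H1. That leaves the practical matters open: where the energy peak sits, how high it is, and how the three bonds share out the work.

Two conventions come in here. Unless something else is named, an energy here is an electronic energy at B3LYP-D3(BJ)/def2-SVP in the gas phase, and a barrier is counted from the minimum at the reactant end of the path. The bond orders are of Wiberg's kind, in the IAO basis.

Where does the transition state lie? The transition state lies at 22% of the stretch of the path in which the bonds change. How high does it stand? In the calculation the climb comes out as a barrier of 5.1 kcal/mol in electronic energy above the minimum at the reactant end of the path at B3LYP-D3(BJ)/def2-SVP in the gas phase. Right beside it stands a barrier of 11.5 kcal/mol in electronic energy above the minimum at the reactant end of the path at ωB97M-V/def2-TZVP//B3LYP-D3(BJ)/def2-SVP in the gas phase. How far have the bonds come at that point? Judged by how far the bond changes have come at the transition state, 18% on average (under 40% early, over 60% late), the transition state is early; the per cent of the stretch says where it lies on the way, which is another measure.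

Now look at H1, and at C3 and N6. At 26% of the stretch of the path in which the bonds change the electronic energy at B3LYP-D3(BJ)/def2-SVP in the gas phase is 5.0 kcal/mol above the minimum at the reactant end of the path, with H1-C8 at 2.02 Å (bond order 0.13), H1-C1 at 1.15 Å (0.81), C3-N6 at 1.84 Å (0.60).

Do H1-C1 and H1-C8 change together, or one after the other? Along the path H1-C1 and H1-C8 change together. And where does C3-N6 stand in that sequence? Along the path C3-N6 changes before H1-C8. The path has a single stage.

Then look at the former H1 on C8, and at C3 and N6 again. At 99% of the stretch of the path in which the bonds change the electronic energy at B3LYP-D3(BJ)/def2-SVP in the gas phase is 33.6 kcal/mol below the minimum at the reactant end of the path, with H1-C8 at 1.11 Å (bond order 0.90), H1-C1 at 2.15 Å (0.03), C3-N6 at 2.50 Å (0.07). At 99% of that stretch the path is not yet at its end: the energy there lies 13.3 kcal/mol above the minimum at the product end of the path. For the step as drawn, the calculation finds a reaction energy of -46.9 kcal/mol in electronic energy between the minima at the two ends of the path at B3LYP-D3(BJ)/def2-SVP in the gas phase.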